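Start with the groups on the reacting atoms of `Fc1cccc([C:1]#[N+:2][N-:3][C:4](c2ccccc2)=[O:5])c1>>Fc1cccc(-[c:1]2[o:5][c:4](-c3ccccc3)[n:3][n:2]2)c1`: a phenyl ring with a fluorine meta to the point of attachment sits on C1, and a plain phenyl ring sits on C4. The step drawn here, read from left to right, is a ring closure of an N-acyl nitrile imine to a 1,3,4-oxadiazole.

What do you see on the left, in `[O:5]=[C:4]([N-:3][N+:2]#[C:1]c1cccc(F)c1)c1ccccc1`? You see an open chain that runs through C1, N2, N3, C4 and O5. C1 is joined to N2 by a triple bond. N2 carries a formal positive charge, and N3 carries a formal negative charge. N3 is bonded to C4, the carbon of a benzoyl group, and C4 has its double bond to O5.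

And on the right, in `Fc1cccc(-[c:1]2[n:2][n:3][c:4](-c3ccccc3)[o:5]2)c1`? The same five atoms now make up a five-membered ring with no formal charges on it. C1 and C4 are its two carbons, N2 and N3 its two neighbouring nitrogens, and O5 its oxygen, bonded to both carbons.

Which bond is new? It is C1-O5, which joins the two ends of the chain and closes the ring. Which bond is gone? The drawing marks none as broken; the other changes are changes of bond order. C4-O5 drops to a single bond. N3-C4 rises to a double bond. C1-N2, triple on the left, is a double bond in a Kekulé drawing of the ring.

All energies are electronic energies in the gas phase; one set of geometries, optimised at B3LYP-D3(BJ)/def2-SVP, serves both levels; reaction energies are differences between the reactant and the product, each at its lowest located minimum. From B3LYP/def2-SVP to B3LYP-D3(BJ)/def2-SVP this step's reaction energy goes from -31.8 kcal/mol to -32.7 kcal/mol; that is a shift of -0.9 kcal/mol. In this class, with 134 steps counted, the median shift is -0.9 kcal/mol, with eight of ten between -1.0 kcal/mol and -0.5 kcal/mol; this step, one of those counted, lies inside that span. On a further step of the class, the class's rule gives its reaction energy at B3LYP-D3(BJ)/def2-SVP as the one at B3LYP/def2-SVP less 0.9 kcal/mol, allowing 0.4 kcal/mol (how far the span above reaches from its median); that margin is on the change of level alone. Worked on this step, -31.8 kcal/mol less 0.9 kcal/mol makes -32.7 kcal/mol: the value at B3LYP-D3(BJ)/def2-SVP, to the tenth. B3LYP-D3(BJ)/def2-SVP puts this step's reaction energy too high: on the same geometries ωB97M-V/def2-TZVP gives -41.6 kcal/mol.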